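We begin where the forecaster began: it could see the structures and the bonds that change, and it could see no number of the calculation. On the board we write the step: `CO[c:5]1[cH:9][cH:8]oc(=O)[cH:2]1.C[C:3]#[CH:7]>>CO[C:5]1=[CH:9][C@H:8]2OC(=O)[C@@H:2]1[C:3](C)=[CH:7]2`. The step drawn here, read from left to right, is a Diels-Alder reaction of a 2-pyrone with an alkyne. Partner A is `CO[c:5]1[cH:9][cH:8]oc(=O)[cH:2]1`, which bears C2, C5, C8 and C9, and partner B is `[CH:7]#[C:3]C`, which bears C3 and C7.

Let us read the drawing. Partner A is a six-membered ring that holds one oxygen and a carbonyl group. C5 carries the methoxy group, C2 stands next to the carbonyl carbon, and C8 stands next to the ring oxygen. In partner B, C3 carries the methyl group and C7 is the terminal carbon. Two bonds form, C2-C3 and C8-C7.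

What would somebody expect from this drawing alone? The forecaster reasoned that the methoxy group on C5 would give C2 the larger share of the electron density. It thought that the methyl group would let C3 tolerate positive character. It concluded that the C2-C3 pairing should be the matched contact and that C8-C7 should lag, so it expected a shorter C2-C3 and a longer C8-C7 at the transition state. The forecaster judged propyne a poor partner, since it would have to bend and would bring no electron-withdrawing group. It reasoned that partner A should be a reactive diene all the same, with the methoxy group raising its donor ability. It assumed that the loss of translational and rotational freedom would add a further cost in free energy. The forecaster reasoned that both forming bonds would still be long and the ring only partly distorted, and it concluded that the transition state would lie midway along the path.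

Now we turn to the calculation and to the saddle point itself. The optimised structure has a single imaginary frequency of 524i cm-1. We take the new contacts one at a time. On the side of the methyl-bearing carbon we find C2-C3 measuring 2.36 Å at the transition state. The forecast of 2.15 Å for C2-C3 is 0.21 Å shorter than the calculated value. On the side of the terminal carbon we find C8-C7 measuring 2.11 Å. The forecast of 2.35 Å for C8-C7 is 0.24 Å longer than the calculated value. For scale, the path ends with C2-C3 measuring 1.53 Å at the product end of the path and C8-C7 measuring 1.52 Å.

We want a second measure of the same contacts. By bond order is meant the Wiberg bond order in the IAO basis, by charge the IAO charge, at B3LYP-D3(BJ)/def2-SVP. The two new contacts carry a bond order of 0.27 for C2-C3 at the transition state and a bond order of 0.40 for C8-C7. Inside the ring of partner A we have a bond order of 1.37 for C5-C9, a bond order of 1.33 for C2-C5 and a bond order of 1.35 for C9-C8. The alkyne carbons share a bond order of 2.44 for C3-C7. C2-C3 stands at 28% of its change in bond order, and C8-C7 stands at 40% of its change in bond order. On average the two forming bonds stand at 34% of their change in bond order. Along the path the bonds change in one stage. The blind forecast that the transition state would be central does not hold: this is an early transition state.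

That leaves the cost of reaching this structure. What follows is free energy (low modes after Grimme, 1 M) at ωB97M-V/def2-TZVP on geometries from B3LYP-D3(BJ)/def2-SVP in the gas phase wherever nothing else is named, with each barrier counted from the separated molecules. We split the electronic climb between the partners and their contact. The 24.1 kcal/mol of electronic energy to distort partner A, the 13.9 kcal/mol of electronic energy to distort partner B and the electronic interaction energy of -14.5 kcal/mol between them add up to the barrier of 23.5 kcal/mol in electronic energy above the separated molecules at B3LYP-D3(BJ)/def2-SVP in the gas phase. Which pair of frontier orbitals stands closest? The gap from the HOMO of partner B to the LUMO of partner A at B3LYP-D3(BJ)/def2-SVP, 5.8 eV, is smaller than the gap from the HOMO of partner A to the LUMO of partner B at B3LYP-D3(BJ)/def2-SVP, 7.6 eV. The step as a whole comes with a reaction energy in free energy (low modes after Grimme, 1 M) between the separate, relaxed molecules of the two sides at ωB97M-V/def2-TZVP//B3LYP-D3(BJ)/def2-SVP in the gas phase that comes to -20.1 kcal/mol. For the climb itself the calculation gives a barrier in free energy (low modes after Grimme, 1 M) above the separated molecules at ωB97M-V/def2-TZVP//B3LYP-D3(BJ)/def2-SVP in the gas phase that comes to 39.1 kcal/mol. The blind forecast of 31.0 kcal/mol for the barrier in free energy (low modes after Grimme, 1 M) above the separated molecules at ωB97M-V/def2-TZVP//B3LYP-D3(BJ)/def2-SVP in the gas phase lies 8.1 kcal/mol under the calculated value.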